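`C[C:5](=[O:9])[CH:8]=[C:2]=[O:1].C/[N:7]=[CH:10]/c1ccc(Cl)cc1`

Which bonds have to be made and which broken between O9, C10, C2 and N7? Find those four atoms in the reaction as drawn: `C[C:5](=[O:9])[CH:8]=[C:2]=[O:1].C/[N:7]=[CH:10]/c1ccc(Cl)cc1>>C[C:5]1=[CH:8][C:2](=[O:1])[N:7](C)[C@@H:10](c2ccc(Cl)cc2)[O:9]1`. As drawn, from left to right, this step is a [4+2] cycloaddition of an alpha-oxoketene with an imine to a 2,3-dihydro-1,3-oxazin-4-one.

Start on the left with the alpha-oxoketene. C5 carries a methyl group and a double bond to O9, and a single bond joins it to C8, a carbon with one hydrogen. C8 has a double bond to C2, and C2 has a double bond to O1. And the other molecule? That is the imine: N7 carries a methyl group, C10 carries one hydrogen and a para-chlorophenyl group, and a double bond joins N7 to C10.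

On the right you have one molecule with a six-membered ring. Its ring runs from O9 through C5, C8, C2, N7 and C10 back to O9. What is new there? O9-C10 forms, and C2-N7 forms. Does any pair of bonded atoms part company? No, you will find none. Instead, O9-C5 drops to a single bond, C8-C2 drops to a single bond, and C10-N7 drops to a single bond, while C5-C8 rises to a double bond.

Now look at what the reacting atoms carry on the right. C2 is a carbonyl carbon bonded to N7, which makes that link an amide. N7 has three carbon neighbours and no hydrogen. C10 holds four different partners: hydrogen, the para-chlorophenyl group, N7 and O9, and the product is drawn with one configuration at that centre.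

By reaction energy is meant the difference between the separate, relaxed molecules of the two sides; the two levels differ in how the energy is computed, not in the structures: the geometries are those of B3LYP-D3(BJ)/def2-SVP; the comparison is of electronic energies in the gas phase. At B3LYP-D3(BJ)/def2-SVP this step's reaction energy is -37.9 kcal/mol; at ωB97M-V/def2-TZVP it is -35.7 kcal/mol; the shift is +2.2 kcal/mol. For this class (40 counted steps), the median shift is +5.5 kcal/mol, with eight of ten between +2.3 kcal/mol and +6.3 kcal/mol; this step is among those counted and lies under that span. On a further step of the class, add 5.5 kcal/mol to its reaction energy at B3LYP-D3(BJ)/def2-SVP to estimate the one at ωB97M-V/def2-TZVP, usually to within 3.2 kcal/mol (how far that span reaches from its median); the margin tells how well the one level can stand in for the other in this class, not how accurate either is. Worked on this step, -37.9 kcal/mol plus 5.5 kcal/mol makes -32.4 kcal/mol, against -35.7 kcal/mol at ωB97M-V/def2-TZVP; the difference, 3.3 kcal/mol, is outside the margin.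

How often such an estimate holds was counted on some computed cases of the class; for further cases it may hold less often.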